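Take the drawing: `CC/[CH:2]=[N+:6](/C)[O-:4].N#CC[C:5]#[CH:1]>>CC[C@H:2]1[N:6](C)[O:4][CH:1]=[C:5]1CC#N`. On the left, C2 carries an ethyl group and one hydrogen and is double-bonded to N6. N6 carries a methyl group and O4, with a formal plus charge on N6 and a formal minus charge on O4. In the other molecule, C1 is the end of the triple bond and carries a hydrogen, while C5 carries a methylene group with a cyano group on it. As drawn, from left to right, this step is a 1,3-dipolar cycloaddition of a nitrone to an alkyne.

Two bonds form, C2-C5 and O4-C1. The product has a ring of five atoms: C2, N6, O4, C1 and C5. In that ring C2-N6 drops to a single bond and C5-C1 is a double bond. The ethyl group stays on C2, and the cyanomethyl arm stays on C5, right next door.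

The saddle point and the minima on both sides were optimised at B3LYP-D3(BJ)/def2-SVP, and every other level here is a single point on those geometries. How high is the barrier to joining these two molecules? How far does that figure differ from level to level on the same structures? Unless something else is named, barriers are counted from the separated molecules and given in electronic energy, in the gas phase, at B3LYP-D3(BJ)/def2-SVP.

Start with the shifts. Keeping the basis set of the geometry and changing the functional, set against B3LYP-D3(BJ)/def2-SVP, ωB97X-D/def2-SVP//B3LYP-D3(BJ)/def2-SVP raises the barrier, counted from the separated molecules, by 2.4 kcal/mol; both barriers are in electronic energy in the gas phase. With that functional kept and the basis set swapped, set against B3LYP-D3(BJ)/def2-SVP, ωB97X-D/def2-TZVP//B3LYP-D3(BJ)/def2-SVP raises the barrier, counted from the separated molecules, by 6.9 kcal/mol; both barriers are in electronic energy in the gas phase. A second swap of basis set is the next case: set against B3LYP-D3(BJ)/def2-SVP, ωB97X-D/6-311+G(d,p)//B3LYP-D3(BJ)/def2-SVP raises the barrier, counted from the separated molecules, by 5.3 kcal/mol; both barriers are in electronic energy in the gas phase. The last case is another functional: set against B3LYP-D3(BJ)/def2-SVP, M06-2X/def2-TZVP//B3LYP-D3(BJ)/def2-SVP raises the barrier, counted from the separated molecules, by 6.1 kcal/mol; both barriers are in electronic energy in the gas phase.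

Now the barriers themselves, in the same order. The starting figure, from the geometry's own level, is a barrier of 7.4 kcal/mol in electronic energy above the separated molecules at B3LYP-D3(BJ)/def2-SVP in the gas phase. The next level has a barrier of 9.8 kcal/mol in electronic energy above the separated molecules at ωB97X-D/def2-SVP//B3LYP-D3(BJ)/def2-SVP in the gas phase. With the basis set swapped, the calculation has a barrier of 14.3 kcal/mol in electronic energy above the separated molecules at ωB97X-D/def2-TZVP//B3LYP-D3(BJ)/def2-SVP in the gas phase. The second swap comes to a barrier of 12.7 kcal/mol in electronic energy above the separated molecules at ωB97X-D/6-311+G(d,p)//B3LYP-D3(BJ)/def2-SVP in the gas phase. The last level has a barrier of 13.5 kcal/mol in electronic energy above the separated molecules at M06-2X/def2-TZVP//B3LYP-D3(BJ)/def2-SVP in the gas phase.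

Then the other end of the path: what is the finished ring worth against the two starting molecules? The geometry's own level has a reaction energy of -51.8 kcal/mol in electronic energy between the separate, relaxed molecules of the two sides at B3LYP-D3(BJ)/def2-SVP in the gas phase. Next in the order stands a reaction energy of -57.0 kcal/mol in electronic energy between the separate, relaxed molecules of the two sides at ωB97X-D/def2-SVP//B3LYP-D3(BJ)/def2-SVP in the gas phase. The swapped basis set has a reaction energy of -50.3 kcal/mol in electronic energy between the separate, relaxed molecules of the two sides at ωB97X-D/def2-TZVP//B3LYP-D3(BJ)/def2-SVP in the gas phase. The second swap comes to a reaction energy of -50.7 kcal/mol in electronic energy between the separate, relaxed molecules of the two sides at ωB97X-D/6-311+G(d,p)//B3LYP-D3(BJ)/def2-SVP in the gas phase. The calculation closes the series with a reaction energy of -49.1 kcal/mol in electronic energy between the separate, relaxed molecules of the two sides at M06-2X/def2-TZVP//B3LYP-D3(BJ)/def2-SVP in the gas phase.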